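On the left of `CC[C:3]#[N+:5][CH-:7]/[C:2](C(F)(F)F)=[N:8]/C>>CC[c:3]1[n:5][cH:7][c:2](C(F)(F)F)[n:8]1C`, C3 carries an ethyl group and sits at the end of a triple bond to N5, and N5 bears the formal plus charge. C7, next along the chain, carries one hydrogen and the formal minus charge. C2 carries the trifluoromethyl group and has a double bond to N8, and N8 carries a methyl group. So the ethyl-bearing carbon sits at one end of the chain and the methyl-bearing nitrogen at the other. One new bond is drawn, C3-N8. The product on the right has a five-membered ring holding C3, N5, C7, C2 and N8, with the ethyl, methyl and trifluoromethyl groups all still in place. As drawn, from left to right, this step is a ring closure of a C-imidoyl nitrile ylide to an imidazole.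

The saddle point and the minima on both sides were optimised at B3LYP-D3(BJ)/def2-SVP, and each of the other levels named below is a single point on those geometries. A synthetic chemist reading this wants two answers. How high is the barrier to joining C3 to N8? And how far does that number differ from one level to the next?

Energies are given in electronic energy at B3LYP-D3(BJ)/def2-SVP in the gas phase and a barrier is counted from the reactant at its lowest located minimum, unless something else is named. The geometry's own level gives the closure a barrier of 1.1 kcal/mol above the reactant at its lowest located minimum, in electronic energy at B3LYP-D3(BJ)/def2-SVP in the gas phase. The first single point gives the step a barrier of 1.9 kcal/mol above the reactant at its lowest located minimum, in electronic energy at B3LYP/6-31G(d)//B3LYP-D3(BJ)/def2-SVP in the gas phase. A second single point assigns it a barrier of 1.0 kcal/mol above the reactant at its lowest located minimum, in electronic energy at B3LYP-D3(BJ)/6-31G(d)//B3LYP-D3(BJ)/def2-SVP in the gas phase. The third assigns it a barrier of 1.3 kcal/mol above the reactant at its lowest located minimum, in electronic energy at B3LYP-D3(BJ)/def2-TZVP//B3LYP-D3(BJ)/def2-SVP in the gas phase. Two single points remain. One of them gives the closure a barrier of 0.8 kcal/mol above the reactant at its lowest located minimum, in electronic energy at ωB97X-D/def2-SVP//B3LYP-D3(BJ)/def2-SVP in the gas phase. The last gives it a barrier of 0.8 kcal/mol above the reactant at its lowest located minimum, in electronic energy at ωB97X-D/6-311+G(d,p)//B3LYP-D3(BJ)/def2-SVP in the gas phase.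

Now the two ends of the path: what separates the open chain from the finished ring at each of these levels? The geometry's own level gives a reaction energy that comes to -63.4 kcal/mol between the reactant and the product, each at its lowest located minimum, in electronic energy at B3LYP-D3(BJ)/def2-SVP in the gas phase. Taking the single points in the same order, the first gives a reaction energy that comes to -61.6 kcal/mol between the reactant and the product, each at its lowest located minimum, in electronic energy at B3LYP/6-31G(d)//B3LYP-D3(BJ)/def2-SVP in the gas phase. The second gives a reaction energy that comes to -63.1 kcal/mol between the reactant and the product, each at its lowest located minimum, in electronic energy at B3LYP-D3(BJ)/6-31G(d)//B3LYP-D3(BJ)/def2-SVP in the gas phase. The third gives a reaction energy that comes to -60.5 kcal/mol between the reactant and the product, each at its lowest located minimum, in electronic energy at B3LYP-D3(BJ)/def2-TZVP//B3LYP-D3(BJ)/def2-SVP in the gas phase. The fourth gives a reaction energy that comes to -72.3 kcal/mol between the reactant and the product, each at its lowest located minimum, in electronic energy at ωB97X-D/def2-SVP//B3LYP-D3(BJ)/def2-SVP in the gas phase. The fifth gives a reaction energy that comes to -69.9 kcal/mol between the reactant and the product, each at its lowest located minimum, in electronic energy at ωB97X-D/6-311+G(d,p)//B3LYP-D3(BJ)/def2-SVP in the gas phase.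

Back to the barrier, and to the second question: how far does each single point stand from the level that supplied the geometry? Take them one at a time, in the order used so far. For the first, going from B3LYP-D3(BJ)/def2-SVP to B3LYP/6-31G(d)//B3LYP-D3(BJ)/def2-SVP, in electronic energy in the gas phase, moves the barrier, counted from the reactant at its lowest located minimum, by 0.8 kcal/mol: the two values count as about the same. For the second, going from B3LYP-D3(BJ)/def2-SVP to B3LYP-D3(BJ)/6-31G(d)//B3LYP-D3(BJ)/def2-SVP, in electronic energy in the gas phase, moves the barrier, counted from the reactant at its lowest located minimum, by 0.1 kcal/mol: the two values count as about the same. For the third, going from B3LYP-D3(BJ)/def2-SVP to B3LYP-D3(BJ)/def2-TZVP//B3LYP-D3(BJ)/def2-SVP, in electronic energy in the gas phase, moves the barrier, counted from the reactant at its lowest located minimum, by 0.2 kcal/mol: the two values count as about the same. For the fourth, going from B3LYP-D3(BJ)/def2-SVP to ωB97X-D/def2-SVP//B3LYP-D3(BJ)/def2-SVP, in electronic energy in the gas phase, moves the barrier, counted from the reactant at its lowest located minimum, by 0.3 kcal/mol: the two values count as about the same. And for the fifth, going from B3LYP-D3(BJ)/def2-SVP to ωB97X-D/6-311+G(d,p)//B3LYP-D3(BJ)/def2-SVP, in electronic energy in the gas phase, moves the barrier, counted from the reactant at its lowest located minimum, by 0.3 kcal/mol: the two values count as about the same.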